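I begin with the drawings. One reaction: `CC[C:7](C)=[N+:3]=[N-:6].COC(=O)CC[C:5]#[CH:2]>>CC[C@:7]1(C)[N:3]=[N:6][CH:2]=[C:5]1CCC(=O)OC`. The other: `CC[C:7](C)=[N+:3]=[N-:6].FC(F)(F)OC[C:5]#[CH:2]>>CC[C@:7]1(C)[N:3]=[N:6][CH:2]=[C:5]1COC(F)(F)F`. The diazo partner `CC[C:7](C)=[N+:3]=[N-:6]` is the same in both. Its carbon C7 carries a methyl group and an ethyl group, and N6 is its terminal nitrogen. On the alkyne side, C2 carries a hydrogen and C5 carries the chain. That chain is the one change. Neither varied group sits on a reacting atom, and C5 is bonded to a methylene unit in both members. In the (methoxycarbonyl)methyl member, two methylene units separate C5 from the ester carbonyl. In the trifluoromethoxy member, one methylene unit separates C5 from the oxygen of the group. Two bonds form: C7-C5 and N6-C2. They close a ring of five atoms. C7-N3 drops to a single bond, and C2-C5 drops from a triple to a double bond.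

What should the chain do? The forecaster reasoned that the filled orbital of the diazo partner would interact with the empty orbital of the alkyne. It reasoned that pulling electron density out of the triple bond would ease the addition. The forecaster judged that the ester would pull only weakly through its two methylene units. It judged that the trifluoromethoxy group would pull appreciably through its single methylene unit. The forecaster expected the trifluoromethoxy member to have the lower barrier. It also guessed the size of the gap.

Energies are given in electronic energy at ωB97M-V/def2-TZVP//B3LYP-D3(BJ)/def2-SVP in the gas phase and a barrier is counted from the separated molecules, unless something else is named. The blind forecast that the trifluoromethoxy member would have the lower barrier holds: the barrier in electronic energy above the separated molecules at ωB97M-V/def2-TZVP//B3LYP-D3(BJ)/def2-SVP in the gas phase for the trifluoromethoxy member, 9.6 kcal/mol, is lower than that for the (methoxycarbonyl)methyl member, 11.7 kcal/mol. On the size of the gap, the blind forecast of 1.2 kcal/mol for the gap by which the trifluoromethoxy member would lie below the other, both barriers taken in electronic energy above the separated molecules at ωB97M-V/def2-TZVP//B3LYP-D3(BJ)/def2-SVP in the gas phase, came out 0.9 kcal/mol too small, which counts as a hit. Setting the two members side by side, the barrier in electronic energy above the separated molecules at ωB97M-V/def2-TZVP//B3LYP-D3(BJ)/def2-SVP in the gas phase of the (methoxycarbonyl)methyl member lies 2.1 kcal/mol above that of the trifluoromethoxy member.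

Now I look at the two transition states. The chain hangs on C5. I ask about C7-C5 now. C7-C5 at the transition state of the trifluoromethoxy member, 2.34 Å, is longer than that bond at the transition state of the (methoxycarbonyl)methyl member, 2.30 Å. Then I go to N6-C2, at the end of the alkyne that carries the hydrogen. The calculation has an N6-C2 distance of 2.27 Å at the transition state of the trifluoromethoxy member, beside an N6-C2 distance of 2.30 Å at the transition state of the (methoxycarbonyl)methyl member.

I turn to bond orders, and the bond orders are of Wiberg's kind, in the IAO basis, at B3LYP-D3(BJ)/def2-SVP. In the trifluoromethoxy member I compare the two forming bonds: at the transition state of the trifluoromethoxy member, C7-C5 and N6-C2 are about equally far along. Across the pair, the two members are about the same in the share of its change in bond order that C7-C5 has made and the share of its change in bond order that N6-C2 has made, all at the transition state. As for the position on the path, the transition state is early in both members.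

Where does the step end? Both steps end in a ring: `CC[C@]1(C)N=NC=C1CCC(=O)OC` and `CC[C@]1(C)N=NC=C1COC(F)(F)F`. The reaction energy in electronic energy between the separate, relaxed molecules of the two sides at ωB97M-V/def2-TZVP//B3LYP-D3(BJ)/def2-SVP in the gas phase for the trifluoromethoxy member, -62.9 kcal/mol, is lower than that for the (methoxycarbonyl)methyl member, -61.8 kcal/mol.

I have one last pair of barriers to look at. The barrier in electronic energy above the separated molecules at B3LYP-D3(BJ)/def2-SVP in the gas phase for the (methoxycarbonyl)methyl member, 8.0 kcal/mol, is higher than that for the trifluoromethoxy member, 6.2 kcal/mol.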